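Bonds to make and break in `[C@@H]1(C(C=C(O[C@@H]1c1ccc(O)c(c1)O)C)=O)c1c([c:8]c(oc1=O)/C=C/c1ccc(O)c(OC)c1)OC[CH:4]=[CH2:3]>>[CH2:3][C@H:4]1COc2[c:8]1c(oc(=O)c2[C@H]1C(C=C(O[C@@H]1c1ccc(O)c(O)c1)C)=O)/C=C/c1cc(c(O)cc1)OC`: C4-C8 forms, and nothing is drawn as breaking. C3-C4 is a double bond on the left and falls to a single bond on the right. As drawn, the step is a five-membered ring closure by an aryl radical on an allyl group.

What sits at the reacting atoms? C8 is the ring carbon with the unpaired electron, flanked by the ring carbon that carries the allyl ether oxygen and the ring carbon that carries the alkenyl chain. C4 is the inner alkene carbon, bonded to the methylene next to that oxygen. C3 is the terminal methylene, and on the right it carries the unpaired electron, attached to the new ring through C4.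

How close do C4 and C8 come at the transition state, and how much has C3-C4 stretched there? In the reactant, the computed structure shows C3-C4 measuring 1.32 Å at the path's reactant end. The transition state shows C4-C8 of length 2.36 Å in the transition structure and C3-C4 measuring 1.34 Å at the saddle point. The product has C4-C8 measuring 1.52 Å at the product end and C3-C4 measuring 1.49 Å in the path's last minimum.

Now the energies. The source of energies and geometries is OrbMol v2 (a neural network potential). For this step, barriers count from the reactant-side minimum, in gas-phase electronic energy.

How high is the climb to that transition state? The computation returns a barrier that comes to 3.1 kcal/mol. The path was traced from a single starting conformer.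

And the overall energy change of the step? Computed, it is a reaction energy that comes to -37.6 kcal/mol between the path's two minima. The potential imitates ωB97M-V with def2-TZVPD.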